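Which bonds have to be made and broken in `C[C@H:2]1[CH:1]=[C:7](C=O)[CH2:4][C:5]1=[O:8]>>C/[CH:2]=[CH:1]/[C:7](C=O)=[CH2:4].[C-:5]#[O+:8]`?

The step drawn here, read from left to right, is a cheletropic loss of carbon monoxide from a cyclic ketone to a diene.

Two bonds break, C2-C5 and C4-C5, and no new bond joins atoms that were unconnected. Both broken bonds belong to the carbonyl carbon C5.

What sits at these atoms in the reactant? It is a five-membered ring ketone in which C5 carries the oxygen O8 and stands between C2 and C4. C2 is a stereocentre bearing a methyl group and a hydrogen, and C4 is a methylene carbon. C1, with one hydrogen, is double-bonded to C7, which bears the formyl group.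

What is new in the products? C2-C1 rises to a double bond, drawn trans, C7-C4 rises to a double bond, and C1-C7 drops to a single bond. This gives an open-chain diene with a methylene end at C4. C5 leaves with O8 as carbon monoxide, drawn with a triple bond, negative on C5 and positive on O8.

In this class one molecule passes through the saddle point; level, geometries and harmonic frequencies: B3LYP-D3(BJ)/def2-SVP, gas phase; both barriers count from the reactant at its lowest located minimum. No vibration is ever at rest; what all of them keep at absolute zero is the zero-point energy, and its change enters the barrier. This step's barrier: 49.6 kcal/mol in electronic energy, 47.0 kcal/mol with zero-point energy; the correction is -2.6 kcal/mol. 386 of this class's steps give a median correction of -2.5 kcal/mol; their middle four fifths span -2.8 kcal/mol to -2.3 kcal/mol; the step told here lies inside that range. Taking 2.5 kcal/mol off the electronic barrier of each of these steps gave the one with zero-point energy to within 0.3 kcal/mol in at least four cases in five: the margin to keep. Checked on this step itself: 47.1 kcal/mol from the rule, 47.0 kcal/mol from the calculation, a distance of 0.1 kcal/mol, inside the margin.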